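What does the step `C[N+:5](C)(C)[N-:8][C:3](=[O:7])[CH:4]1CCC1>>C[N:5](C)C.C1C[CH:4]([N:8]=[C:3]=[O:7])C1` do to its bonds, and how high is its barrier?

The reactant `C[N+:5](C)(C)[N-:8][C:3](=[O:7])[CH:4]1CCC1` carries three methyl groups on N5, which has a formal positive charge. N5 is bonded to N8, which has a formal negative charge and bears an acyl group. In that acyl group C3 is double-bonded to O7 and singly bonded to C4. C4 bears one hydrogen and belongs to a four-membered carbon ring, with a methylene group on either side of it. As drawn, from left to right, this step is a Curtius-type rearrangement of an N-acyl aminimide, the carbon group passing from the acyl carbon to nitrogen as the tertiary amine leaves.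

Two bonds break, N8-N5 and C4-C3, and C4-N8 forms as the new bond. Breaking N8-N5 releases N5 with its three methyl groups as neutral trimethylamine, `CN(C)C`. The second product is the isocyanate `C1C[CH:4]([N:8]=[C:3]=[O:7])C1`, in which C3-N8 rises to a double bond. In it the ring carbon C4 bears N8, N8 bears C4 and C3, and C3 bears N8 and O7 alone, with a double bond to each. Neither nitrogen has a formal charge now.

In this class one molecule passes through the saddle point; level, geometries and harmonic frequencies: B3LYP-D3(BJ)/def2-SVP, gas phase; both barriers count from the reactant at its lowest located minimum. The energy that vibrations keep at absolute zero, the zero-point energy, differs between starting point and saddle point: that difference is added to the electronic barrier. The electronic barrier of this step, 31.5 kcal/mol, becomes 27.6 kcal/mol with zero-point energy: the correction amounts to -3.9 kcal/mol. In the 33 steps counted for this class the median correction is -4.0 kcal/mol, four in five from -4.2 kcal/mol to -3.9 kcal/mol; this step's correction lies at the upper end of that range. A margin of 0.2 kcal/mol around the electronic barrier less 4.0 kcal/mol took in at least four in five of these steps: keep it for a further step. What the median correction gives here, 27.5 kcal/mol, misses the computed 27.6 kcal/mol by 0.1 kcal/mol: inside the margin.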